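`O=[S@@:7]1[CH2:9][C:4](c2ccccc2Cl)=[CH:1][CH2:6][O:3]1`

Read from the structures as drawn, the sulfur S7 of the reactant carries a doubly bonded oxygen outside the ring, the ring oxygen O3 and the methylene carbon C9, and the alkene carbon C4 next to C9 carries a chlorophenyl group: `O=[S@@:7]1[CH2:9][C:4](c2ccccc2Cl)=[CH:1][CH2:6][O:3]1>>O=[S:7]=[O:3].Clc1ccccc1[C:4](=[CH2:9])[CH:1]=[CH2:6]`. As drawn, from left to right, this step is a retro-hetero-Diels-Alder loss of sulfur dioxide from a sultine to a diene. The sultine is a six-membered ring, counted as S7, C9, C4, C1, C6 and O3, and S7 is drawn as a stereocentre. C9 is a methylene carbon between S7 and C4. C4 and C1 are joined by the one carbon-carbon double bond of the ring; C4 has no hydrogen and bears the aryl ring, with chlorine on the ortho carbon of that ring, while C1 bears one hydrogen. C6 is a second methylene carbon, between C1 and O3, and O3 links C6 to S7. Two ring bonds break: C9-S7 and C6-O3. The sulfur leaves the carbon chain with both its oxygens, and O3-S7 rises to a double bond, which gives sulfur dioxide. The four carbons C9, C4, C1 and C6 remain as an open chain. C9-C4 rises to a double bond, C1-C6 rises to a double bond, and C4-C1 drops to a single bond. C9 and C6 are now terminal methylene carbons. No bond of the aryl ring changes. Gas phase, electronic energies, barriers from the reactant at its lowest located minimum; the geometries come from B3LYP-D3(BJ)/def2-SVP. 25.1 kcal/mol at M06-2X/def2-TZVP, 24.4 kcal/mol at ωB97M-V/def2-TZVP: this step's barrier moves by -0.7 kcal/mol between the two. The class's own record, 96 steps computed alike: a median move of -0.4 kcal/mol, eight of ten from -0.9 kcal/mol to +0.4 kcal/mol: this step lies inside that span. The class's median move, -0.4 kcal/mol, is small: what counts on a next step of this class computed alike is the allowance: the barrier at M06-2X/def2-TZVP with the median added came within 0.8 kcal/mol of the barrier at ωB97M-V/def2-TZVP in eight of ten or more of these steps. On this step itself 25.1 kcal/mol with the median added gives 24.7 kcal/mol, 0.3 kcal/mol from the 24.4 kcal/mol at ωB97M-V/def2-TZVP: within that allowance; taken as it is, the barrier at M06-2X/def2-TZVP misses that at ωB97M-V/def2-TZVP by 0.7 kcal/mol; this step is one of the 96 steps counted.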